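Bonds first. In `O=[C:3]=[C:6](Cl)Cl.C[C:4]#[C:8]c1ccoc1>>C[C:4]1=[C:8](c2ccoc2)[C:3](=O)[C:6]1(Cl)Cl`, C6-C4 and C3-C8 form. C6-C3 drops to a single bond. C8-C4 is drawn triple on the left and double on the right. The drawn product holds a four-membered ring. I note who carries what. C3 carries the oxygen and C6 the two chlorines. C4 carries the methyl group and C8 the 3-furyl group.

Now the one change. The second reaction is `O=[C:3]=[C:6](Cl)Cl.CC(C)(C)[C:8]#[C:4]C>>CC(C)(C)[C:8]1=[C:4](C)[C:6](Cl)(Cl)[C:3]1=O`. Its tert-butyl group stands on C8 in place of the 3-furyl group. Everything else stays as it was. That group sits directly on an atom that gains a bond: C3-C8 is the new bond on it.

I write down what is open. What does this swap do to the barrier? How far has C3-C8 come in each member? What about C6-C4? Where does each member end?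

I need an energy scale for the barrier. Here the level is ωB97M-V/def2-TZVP//B3LYP-D3(BJ)/def2-SVP in the gas phase, energies are told in electronic energy and a barrier is measured from the complex of the two partners, save where something else is named. I put the two members side by side. In the calculation, from the 3-furyl member to the tert-butyl member the barrier in electronic energy above the complex of the two partners at ωB97M-V/def2-TZVP//B3LYP-D3(BJ)/def2-SVP in the gas phase goes down by 4.7 kcal/mol, from 18.9 kcal/mol to 14.2 kcal/mol.

Now I look inside each transition state. I fix my terms for this: by bond order is meant the Wiberg bond order in the IAO basis, by charge the IAO charge, at B3LYP-D3(BJ)/def2-SVP.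

The group stands on C8. I start with C3-C8. How far has this bond come in each member? Set side by side, the share of its change in bond order that C3-C8 has made at the transition state of the tert-butyl member, 47%, is smaller than that at the transition state of the 3-furyl member, 56%.

Then C6-C4. Which of the two new bonds is further along in each member? I take the members one at a time. For the one, at the transition state of the 3-furyl member, C6-C4 is less advanced than C3-C8. For the other, at the transition state of the tert-butyl member, C3-C8 is further along than C6-C4.

I move on to the share of C6-C4 and the charges on the four carbons of the new ring. The two members are about the same in the share of its change in bond order that C6-C4 has made, the charge on C6, the charge on C3, the charge on C8 and the charge on C4, all at the transition state.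

Where on the path do these saddle points sit? The transition state is early in both members.

Where does each member end? The reaction energy in electronic energy between the minima at the two ends of the path at ωB97M-V/def2-TZVP//B3LYP-D3(BJ)/def2-SVP in the gas phase for the 3-furyl member, -54.2 kcal/mol, and that for the tert-butyl member, -54.5 kcal/mol, are about the same.

One check remains: the same two barriers from the calculation that made the geometries. The 3-furyl member has a barrier of 15.2 kcal/mol in electronic energy above the complex of the two partners at B3LYP-D3(BJ)/def2-SVP in the gas phase for the 3-furyl member. The tert-butyl member has a barrier of 10.8 kcal/mol in electronic energy above the complex of the two partners at B3LYP-D3(BJ)/def2-SVP in the gas phase for the tert-butyl member.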